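A: In `[H]/N=[C:1](\[CH:7]=O)[CH2:5][C:9](=O)CC>>N=[C:1]=[CH2:5].CC[C:9](=O)[CH:7]=O` one bond has to be made, C9-C7, and two have to be broken, C5-C9 and C1-C7.

B: And C5-C1?

A: C5-C1 rises to a double bond, as drawn in `[CH2:5]=[C:1]=N`. Read the reactant atom by atom. C1 carries the nitrogen through a double bond, the formyl carbon C7 and the methylene carbon C5. C5 links C1 to the ketone carbon C9, and C9 carries the ethyl group.

B: Then the formyl carbon changes partners, from C1 to C9?

A: Yes. C7 keeps its oxygen and its hydrogen and ends up on C9 in `CCC(=O)C=O`, while C5 stays on C1.

B: What shape do the reacting atoms take at the saddle point?

A: At the saddle point, C1, C5, C9 and C7 form a ring of four atoms. That structure and the minima on both sides were optimised at B3LYP-D3(BJ)/def2-SVP in gas phase. Every other level here is a single point on those same geometries.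

B: Two things are open, then. How high is the barrier at the level of the geometries, and what number does each of the other levels put on it?

A: Start with the level of the geometries. The level is B3LYP-D3(BJ)/def2-SVP in the gas phase and the energies are given in electronic energy, unless something else is named; a barrier is counted from the minimum at the reactant end of the path. For this four-membered rearrangement of bonds the calculation finds a barrier in electronic energy above the minimum at the reactant end of the path at B3LYP-D3(BJ)/def2-SVP in the gas phase that comes to 80.6 kcal/mol. Between the two ends of the path stands a 28.9 kcal/mol reaction energy in electronic energy between the minima at the two ends of the path at B3LYP-D3(BJ)/def2-SVP in the gas phase.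

B: Keep the basis set and take B3LYP/def2-SVP. What comes out on those geometries?

A: This single point yields a barrier in electronic energy above the minimum at the reactant end of the path at B3LYP/def2-SVP//B3LYP-D3(BJ)/def2-SVP in the gas phase that comes to 82.3 kcal/mol. For the overall step it has a 29.1 kcal/mol reaction energy in electronic energy between the minima at the two ends of the path at B3LYP/def2-SVP//B3LYP-D3(BJ)/def2-SVP in the gas phase. Set against B3LYP-D3(BJ)/def2-SVP, B3LYP/def2-SVP//B3LYP-D3(BJ)/def2-SVP raises the barrier, counted from the minimum at the reactant end of the path, by 1.7 kcal/mol, both in electronic energy in the gas phase.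

B: Now the last of the levels. Which barrier belongs to it, and which reaction energy?

A: Here the calculation arrives at a barrier in electronic energy above the minimum at the reactant end of the path at ωB97M-V/def2-TZVP//B3LYP-D3(BJ)/def2-SVP in the gas phase that comes to 83.9 kcal/mol. The overall step carries a 29.4 kcal/mol reaction energy in electronic energy between the minima at the two ends of the path at ωB97M-V/def2-TZVP//B3LYP-D3(BJ)/def2-SVP in the gas phase.

B: And the shift for this level?

A: Set against B3LYP-D3(BJ)/def2-SVP, ωB97M-V/def2-TZVP//B3LYP-D3(BJ)/def2-SVP raises the barrier, counted from the minimum at the reactant end of the path, by 3.3 kcal/mol, both in electronic energy in the gas phase.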